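Question: which bonds change when this ketene meets propyne, and how high is the barrier of the step?

The reaction as drawn is `Fc1c(F)c(F)c([C:5]([CH:10]=[C:4]=[O:6])=[O:7])c(F)c1F.C[C:2]#[CH:9]>>C[c:2]1[c:4](=[O:6])[cH:10][c:5](-c2c(F)c(F)c(F)c(F)c2F)[o:7][cH:9]1`. As drawn, from left to right, this step is a [4+2] cycloaddition of an alpha-oxoketene with an alkyne to a 4H-pyran-4-one.

The reactant `[O:6]=[C:4]=[CH:10][C:5](=[O:7])c1c(F)c(F)c(F)c(F)c1F` carries a pentafluorophenyl ring on C5, the ketone carbon, and C5 holds O7 by a double bond. Next to C5 stands C10, which bears one hydrogen and is bonded by a double bond to C4. C4 is the central carbon of the ketene unit, with O6 as its oxygen. The other reactant, propyne, `[CH:9]#[C:2]C`, has a triple bond between C2 and C9: C2 bears a methyl group and C9 bears one hydrogen. O7 and C4 are the two ends of the chain O7, C5, C10, C4, and the alkyne offers C9 and C2 to those ends.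

Two bonds form. O7-C9 joins the ketone oxygen to the hydrogen-bearing alkyne carbon, and C4-C2 joins the ketene carbon to the methyl-bearing alkyne carbon. Along the chain, C5-C10 rises to a double bond, O7-C5 drops to a single bond, and C10-C4 drops to a single bond. In the alkyne unit, C9-C2 drops to a double bond. The carbon-oxygen double bond at C4 is drawn on both sides of the arrow.

The product `C[c:2]1[cH:9][o:7][c:5](-c2c(F)c(F)c(F)c(F)c2F)[cH:10][c:4]1=[O:6]` has a new six-membered ring with one ring oxygen. In that ring C2 carries the methyl group beside the carbonyl carbon C4, C5 carries the pentafluorophenyl ring, and C9 and C10 each carry one hydrogen.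

On geometries from B3LYP-D3(BJ)/def2-SVP throughout: electronic energies in the gas phase, with barriers from the separated molecules. At B3LYP-D3(BJ)/def2-SVP this step's barrier is 15.6 kcal/mol, at B3LYP-D3(BJ)/def2-TZVP 19.0 kcal/mol: a move by +3.4 kcal/mol. Of its class 127 steps are computed alike: for them that move has a median of +3.4 kcal/mol, and eight of ten lie between +2.9 kcal/mol and +4.1 kcal/mol: this step lies inside that span. The barrier at B3LYP-D3(BJ)/def2-SVP with the class's median added came within 0.7 kcal/mol of the barrier at B3LYP-D3(BJ)/def2-TZVP in eight of ten or more of these steps: allow for as much on a next step of the class. For this step too the sum came within the allowance: 19.0 kcal/mol, 0.0 kcal/mol from its barrier at B3LYP-D3(BJ)/def2-TZVP; with nothing added the two barriers lie 3.4 kcal/mol apart; this step is one of the 127 steps counted.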